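Look at `c1cc(C2CC2)[c:8]([N:4]=[N+:9]=[N-:6])[n:2]c1>>c1cc(C2CC2)[c:8]2[n:4][n:9][n:6][n:2]2c1`: N2-N6 is the one bond you have to make, and every connection already drawn stays in place, with nothing to break. The step drawn here, read from left to right, is an azide-tetrazole ring closure.

What is the reactant? It is a six-membered pyridine ring with N2 as its ring nitrogen. C8 is the ring carbon directly bonded to N2, and it carries the azide chain through N4. Read along that chain and you meet N4, then N9, then N6. N9 bears the formal positive charge, N6 bears the formal negative charge, and N9-N6 is drawn as a double bond. N6 is the terminal atom, bonded to N9 alone.

What else sits at the reacting atoms? N2 has two neighbours in the reactant: C8 and a ring carbon that bears a hydrogen. The ring carbon on the other side of C8 carries a cyclopropyl group, a three-membered carbon ring, and none of that group's bonds changes between the two structures. The remaining three ring positions each carry a hydrogen.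

How do the two ends reach each other? N2 and N6 are linked through C8, N4 and N9, so one new bond between them closes a ring.

And the product? It has a new five-membered ring of C8, N4, N9, N6 and N2, which shares C8 and N2 with the six-membered ring. N2 now bears three ring bonds, N6 now has N9 and N2 as its neighbours, and C8-N4 gains double-bond character. The formal charges of the azide chain are gone as drawn.

Electronic energies in the gas phase, barriers from the reactant at its lowest located minimum; both levels on geometries from B3LYP-D3(BJ)/def2-SVP. This step's barrier is 19.5 kcal/mol at B3LYP-D3(BJ)/def2-SVP and 19.3 kcal/mol at ωB97M-V/def2-TZVP: it moves by -0.2 kcal/mol. For that change the class's median is -0.4 kcal/mol over 355 steps computed alike; eight of ten lie between -1.0 kcal/mol and +0.8 kcal/mol; this step lies inside that span. Between B3LYP-D3(BJ)/def2-SVP and ωB97M-V/def2-TZVP the class's median move is small, -0.4 kcal/mol: on a next step of this class computed alike it is the allowance that counts: 1.2 kcal/mol around the barrier at B3LYP-D3(BJ)/def2-SVP with the median added, as in eight of ten or more of these steps. Tried on this step: 19.1 kcal/mol expected, 19.3 kcal/mol found at ωB97M-V/def2-TZVP: off by 0.2 kcal/mol, inside the allowance.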